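A: Take the groups on the reacting atoms in `c1ccc(/[CH:5]=[CH:1]/C(=O)c2[nH]c(c3c(n2)cccc3)=O)o1.[cH:4]1o[cH:3][cH:9][cH:8]1>>c12nc(C([C@@H:1]3[C@@H:5](c4ccco4)[C@@H:4]4[CH:8]=[CH:9][C@H:3]3O4)=O)[nH]c(c1cccc2)=O`. C1 bears the carbonyl group, which joins it to the fused ring system, and C5 bears a furan ring through one of that ring's carbons.

B: And the second molecule?

A: In the furan, C3 and C4 sit on either side of the ring oxygen, each carrying one hydrogen. C8 and C9 lie between them on the other side of the ring.

B: Which bonds change?

A: C5-C4 forms and C1-C3 forms. C1-C5, C3-C9 and C4-C8 become single and C8-C9 rises to a double bond. In the product, the oxygen bridges C3 and C4.

A: As drawn, the step is a Diels-Alder reaction.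

B: What would one expect from those groups?

A: The forecaster reasoned that the acyl group polarised the alkene strongly and made C5 the electrophilic end. The forecaster expected the furan to attack through C4 at C5. C5-C4 should be the shorter forming bond at the transition state, and C1-C3 should be the longer one.

B: Would anything work against that?

A: The forecaster thought that the furyl group on C5 would reduce the electrophilicity of that carbon. The forecaster concluded that the two bonds would differ clearly but not extremely.

B: And the barrier?

A: The forecaster argued that the furan would be a poor diene because the reaction would sacrifice the stabilisation of its ring. The forecaster expected lost conjugation in the substrate to raise the barrier too. The acyl group and the dispersion attraction between stacked rings should act against those factors.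

B: What does the transition state look like?

A: The computed structure shows lengths of 1.90 Å for C5-C4 and 2.37 Å for C1-C3 at the saddle. The guess of 2.08 Å for C5-C4 was 0.18 Å too long. The guess of 2.40 Å for C1-C3 lay 0.03 Å too long.

B: How do the bond orders compare with those lengths?

A: The charges and the Wiberg bond orders stem from GFN2-xTB. The same structure carries a bond order of 0.50 for C5-C4 in the transition state and a bond order of 0.22 for C1-C3. Among the bonds of the old skeletons, the computation shows a bond order of 1.31 for C1-C5 and a bond order of 1.55 for C8-C9.

B: How large is the barrier, then?

A: The origin of geometries and energies is a neural network potential, OrbMol v2. The potential was trained to match ωB97M-V with def2-TZVPD. Geometries and energies both include a correction from a small network trained on similar steps at the potential's target DFT level. Energies are gas-phase electronic energy, measured from the separated molecules. The calculation puts the step at an activation barrier of 17.5 kcal/mol. The blind guess of 17.0 kcal/mol for the barrier proved 0.5 kcal/mol too low. The barrier is that of one initial conformer.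

B: And the product?

A: Its new bonds show C5-C4 at 1.57 Å at the end of the path and C1-C3 at 1.58 Å at the end of the path. For the whole step, the calculation returns a -8.8 kcal/mol reaction energy, between the isolated, relaxed molecules of both sides.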